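`[H]/N=[CH:4]\[CH3:9].[H]/[N:3]=[CH:6]/C(C)C`

The ring of six reacting atoms at the saddle point runs C4, H4, C6, N3, H9, C9 and back to C4. As drawn, the reaction is `[H]/N=[CH:4]\[CH3:9].[H]/[N:3]=[CH:6]/C(C)C>>N=[C:4]=[CH2:9].CC(C)[CH2:6][NH2:3]`. What changes in this step is this: a carbon-hydrogen bond forms, a hydrogen-nitrogen bond forms, two carbon-hydrogen bonds break, a carbon-carbon single bond becomes a double bond and a carbon-nitrogen double bond becomes a single bond; the class of this step holds steps that start from two molecules, taken from a public data set and computed anew, that share one pattern of such changes with it. The sorting looks at the changing bonds and at which of them share an atom, at nothing beyond in the molecules; the members hold up to 9 non-hydrogen atoms.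

Both starting molecules are small imines with one hydrogen on nitrogen. In `[H]/N=[CH:4]\[CH3:9]`, C4 carries H4, a double bond to a nitrogen, and the methyl carbon C9, and H9 is one of the three hydrogens on C9. In `[H]/[N:3]=[CH:6]/C(C)C`, N3 is double-bonded to C6 and carries one hydrogen, while C6 carries one hydrogen and an isopropyl group. H4 starts on C4 and ends on C6: C4-H4 breaks and C6-H4 forms. H9 starts on C9 and ends on N3: C9-H9 breaks and N3-H9 forms. C9-C4 rises to a double bond, and C6-N3 drops to a single bond. New in `[CH2:9]=[C:4]=N` is the double bond C9-C4: C4 now stands between two double bonds, and C9 is a methylene end. In the primary amine `CC(C)[CH2:6][NH2:3]`, C6 now bears the former H4 beside its original hydrogen, and N3 bears the former H9 beside its original hydrogen.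

Measured from the separated molecules, the two barriers share one level, B3LYP-D3(BJ)/def2-SVP in the gas phase, which also gave geometries and harmonic frequencies; in this class two molecules meet at the saddle point. Zero-point energy is what a molecule's vibrations keep at absolute zero; a barrier takes in its change from starting point to saddle point. In electronic energy the barrier is 49.4 kcal/mol, with zero-point energy 46.1 kcal/mol: this step's correction comes to -3.3 kcal/mol. Among 43 steps of this class the correction runs from -3.8 kcal/mol to -2.5 kcal/mol in four cases of five, with -3.1 kcal/mol as its median; the step told here lies inside that range. A margin of 0.7 kcal/mol around the electronic barrier less 3.1 kcal/mol took in at least four in five of these steps: keep it for a further step. Here: 49.4 kcal/mol less 3.1 kcal/mol leaves 46.3 kcal/mol, against 46.1 kcal/mol computed: 0.2 kcal/mol apart, inside the margin. B3LYP-D3(BJ)/def2-SVP puts this step's electronic barrier too low: on the same geometries ωB97M-V/def2-TZVP gives 59.1 kcal/mol.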